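On seeing the two sides of this reaction, the forecaster thought of one cyclic transition state. The two sides are `C[S@@:6](=[O:1])[CH2:5][CH:7](CC#N)CC#N>>C[S:6][OH:1].N#CC[C:7](CC#N)=[CH2:5]`. As drawn, from left to right, this step is a sulfoxide syn elimination. C7 carries H7 and two cyanomethyl groups, C5 is a methylene joining C7 to S6, and S6 carries a methyl group and O1. Going from left to right, H7-O1 forms, H7-C7 breaks and C5-S6 breaks, and C7-C5 rises to a double bond while S6-O1 drops to a single bond.

The forecaster pictured O1 reaching over to take H7 from C7 while C5-S6 let go. It reasoned that bonds made and broken in concert through a ring should cost less than a radical break-up. The forecaster then reasoned that the two cyanomethyl groups should make H7 somewhat more acidic. They should also steady the negative charge gathering at C7 as the hydrogen moved. The forecaster expected these groups to trim the barrier a little from that of a plain alkyl case. It expected the methyl group on sulfur to be a spectator. From all this, a barrier suited to gentle heating would be expected.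

For the shape of the saddle point, the forecaster expected C5-S6 to be stretched past its normal length. The forecaster assumed that H7-C7 would be lengthened too, with O1 already close. The forecaster concluded that these lengths would put the transition state midway along the path.

Now the structures go to the calculation, and the height of the climb is the natural thing to ask about. Unless something else is named, an energy here is a free energy (harmonic, 1 atm) at ωB97M-V/def2-TZVP on geometries from B3LYP-D3(BJ)/def2-SVP in the gas phase and a barrier is counted from the minimum at the reactant end of the path. In the calculation, level after level on the same structures (the saddle point and the minima on both sides, from B3LYP-D3(BJ)/def2-SVP), the barrier in free energy (harmonic, 1 atm) above the minimum at the reactant end of the path in the gas phase reads 19.4 kcal/mol at B3LYP-D3(BJ)/def2-SVP, 27.3 kcal/mol at M06-2X/6-31G(d), 30.6 kcal/mol at M06-2X/def2-TZVP, 24.1 kcal/mol at ωB97X-D/def2-SVP and 32.1 kcal/mol at ωB97M-V/def2-TZVP. The blind forecast of 27.0 kcal/mol for the barrier in free energy (harmonic, 1 atm) above the minimum at the reactant end of the path at ωB97M-V/def2-TZVP//B3LYP-D3(BJ)/def2-SVP in the gas phase was 5.1 kcal/mol too low. Over the whole step from one end to the other, the calculation gives a reaction energy of 8.7 kcal/mol in free energy (harmonic, 1 atm) between the minima at the two ends of the path at ωB97M-V/def2-TZVP//B3LYP-D3(BJ)/def2-SVP in the gas phase.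

The geometry comes next, and the bond to the moving hydrogen is the plain place to start. The optimised structures have H7-C7 at 1.10 Å at the reactant end of the path and H7-C7 at 1.37 Å at the transition state. The forecast of 1.35 Å for H7-C7 was 0.02 Å too short, which counts as a hit. Next comes the bond to sulfur, with C5-S6 at 1.86 Å at the reactant end of the path and C5-S6 at 2.38 Å at the transition state. The forecast of 2.25 Å for C5-S6 was 0.13 Å too short, which counts as a hit. The new partner of the hydrogen is oxygen, and the computed path has H7-O1 at 1.23 Å and H7-O1 at 0.97 Å at the product end of the path. The saddle-point geometry also has an angle H7-C7-C5-S6 of 3° at the transition state.

What actually moves at the top of the climb? The saddle point carries a single imaginary frequency of 1279i cm-1. Of the stretching of the three forming and breaking bonds in the imaginary mode, H7-C7 makes up 51%, and of the stretching of the three forming and breaking bonds in the imaginary mode, H7-O1 makes up 49%. Of the stretching of the three forming and breaking bonds in the imaginary mode, C5-S6 makes up 0%.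

Bond orders are the next thing to look at, with charges behind them. The charges are IAO charges and the bond orders are of Wiberg's kind, in the IAO basis, at B3LYP-D3(BJ)/def2-SVP. At the saddle point the calculation places a bond order of 0.46 for H7-O1 at the transition state, a bond order of 0.42 for H7-C7 and a bond order of 0.46 for C5-S6. The carbon-carbon bond of the new alkene stands at a bond order of 1.34 for C7-C5. On sulfur, the calculation shows S6 with a charge of 1.04 e at the reactant end of the path and S6 with a charge of 0.66 e at the transition state. Its oxygen partner has O1 with a charge of -0.88 e at the reactant end of the path and O1 with a charge of -0.68 e at the transition state.

That leaves the question of how far each bond has come. H7-C7 has made 55% of its change in bond order, and H7-O1 has made 53% of its change in bond order. C5-S6 has made 46% of its change in bond order. At the transition state, H7-C7 and H7-O1 are about equally far along, and along the path H7-C7 and H7-O1 change together. The three forming and breaking bonds have made 51% of their change in bond order on average at the transition state, with a synchronicity of 0.95 at the transition state. The path runs in one stage. On where the saddle point stands along that path, the blind forecast that the transition state would be central holds: the saddle point is central.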